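Look at the reacting atoms in `c12c(-c3cn(C)c(=O)c(NC[C@H]4OCCC4)n3)c[nH]c2[n:7]cc(c1)F.C[CH2:9][Br:6]>>c1(-c2nc(NC[C@@H]3CCCO3)c(=O)n(C)c2)c2c([nH]c1)[n+:7](cc(F)c2)[CH2:9]C.[Br-:6]`. N7 is the pyridine-type nitrogen of the fused bicycle. It carries no hydrogen, and its ring neighbours are a carbon with one hydrogen and the fusion carbon that bears the pyrrole N-H. The fluorine sits on the next ring carbon beyond that hydrogen-bearing neighbour. And C9? It is the methylene carbon of the bromoethane, with a methyl group and Br6 on it. What must change? N7-C9 forms and C9-Br6 breaks; in the product N7 bears a formal positive charge and Br6 stands alone as bromide. The change drawn is a displacement of halide from an alkyl halide by a pyridine-type nitrogen.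

How high is the barrier of this step? And which of its several numbers do you quote when somebody asks? Let us fix the terms: barriers start from the separated molecules, in gas-phase electronic energy, unless noted. A neural network potential named OrbMol v2 provided both geometries and energies. For this step the computation finds a 31.1 kcal/mol barrier, in electronic energy, above the separate molecules. The path began from one starting conformer.

Now leave the bare electronic energy and go to the free energy, with its low modes treated after Grimme. In that treatment each vibration's entropy lies between that of a harmonic oscillator and that of a free rotor, the softer the vibration the closer to the rotor, while zero-point energy and enthalpy stay harmonic. What do you get on this scale? You get a 44.3 kcal/mol barrier, in free energy (298 K and 1 atm, Grimme's treatment of low modes), above the isolated molecules. On the scale of free energy, the barrier from the separate molecules is 13.2 kcal/mol higher than in electronic energy.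

From where is the barrier counted? For two partners that question has two answers. The second answer gives a 34.0 kcal/mol barrier, in electronic energy, above the two partners' complex. Put the two side by side: the electronic barrier is 2.9 kcal/mol higher from the two partners' complex than from the isolated molecules. Next to these stands a 35.6 kcal/mol barrier, in free energy, above the partners' complex. The potential aims to copy ωB97M-V in def2-TZVPD.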